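`C[C:4]1=[C:2](c2ccco2)[CH2:1][O:8][S@@:5](=O)[CH2:9]1`

A: At the saddle point the reacting atoms form a ring of six atoms: C1, C2, C4, C9, S5 and O8. The step as drawn is `C[C:4]1=[C:2](c2ccco2)[CH2:1][O:8][S@@:5](=O)[CH2:9]1>>C[C:4]([C:2](c1ccco1)=[CH2:1])=[CH2:9].O=[S:5]=[O:8]`.

B: Read it off the structures. What has to change?

A: In the reactant, C2 carries the furan ring and C4 carries the methyl group. C9-S5 breaks and C1-O8 breaks. C9-C4 rises to a double bond, C2-C1 rises to a double bond, and C4-C2 drops to a single bond. O8-S5 rises to a double bond.

B: Then the carbon skeleton comes away as `C=C(C)C(=C)c1ccco1` and the sulfur with its two oxygens as `O=S=O`?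

A: Yes.

A: As drawn, from left to right, this step is a retro-hetero-Diels-Alder loss of sulfur dioxide from a sultine to a diene.

B: Where were the structures found?

A: The saddle point and the minima on both sides were optimised at B3LYP-D3(BJ)/def2-SVP. Every other level here is a single point on those structures.

B: Then three questions stay open. How far does each level shift the barrier? How high is the barrier at each level? And what becomes of the reaction energy?

A: The terms come first: unless the sentence names something else, read every energy as electronic energy at B3LYP-D3(BJ)/def2-SVP in the gas phase and every barrier as measured from the reactant at its lowest located minimum. The path computed for this step runs through the exo saddle point.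

B: Shifts before barriers. Take B3LYP-D3(BJ)/def2-TZVP.

A: From B3LYP-D3(BJ)/def2-SVP to B3LYP-D3(BJ)/def2-TZVP//B3LYP-D3(BJ)/def2-SVP the barrier, counted from the reactant at its lowest located minimum, falls by 4.3 kcal/mol; both barriers are in electronic energy in the gas phase.

B: Next, M06-2X/6-311+G(d,p).

A: From B3LYP-D3(BJ)/def2-SVP to M06-2X/6-311+G(d,p)//B3LYP-D3(BJ)/def2-SVP the barrier, counted from the reactant at its lowest located minimum, rises by 7.8 kcal/mol; both barriers are in electronic energy in the gas phase.

B: And M06-2X/def2-TZVP?

A: From B3LYP-D3(BJ)/def2-SVP to M06-2X/def2-TZVP//B3LYP-D3(BJ)/def2-SVP the barrier, counted from the reactant at its lowest located minimum, rises by 6.2 kcal/mol; both barriers are in electronic energy in the gas phase.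

B: That leaves PBE0-D3(BJ)/def2-SVP.

A: From B3LYP-D3(BJ)/def2-SVP to PBE0-D3(BJ)/def2-SVP//B3LYP-D3(BJ)/def2-SVP the barrier, counted from the reactant at its lowest located minimum, rises by 6.3 kcal/mol; both barriers are in electronic energy in the gas phase.

B: Now the barriers, in the same order, starting from the geometry's own level.

A: The calculation gives a barrier of 22.5 kcal/mol above the reactant at its lowest located minimum, in electronic energy at B3LYP-D3(BJ)/def2-SVP in the gas phase.

B: And the single point with the other basis set?

A: That one carries a barrier of 18.2 kcal/mol above the reactant at its lowest located minimum, in electronic energy at B3LYP-D3(BJ)/def2-TZVP//B3LYP-D3(BJ)/def2-SVP in the gas phase.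

B: The next two?

A: The first of them comes out with a barrier of 30.3 kcal/mol above the reactant at its lowest located minimum, in electronic energy at M06-2X/6-311+G(d,p)//B3LYP-D3(BJ)/def2-SVP in the gas phase. The second comes out with a barrier of 28.7 kcal/mol above the reactant at its lowest located minimum, in electronic energy at M06-2X/def2-TZVP//B3LYP-D3(BJ)/def2-SVP in the gas phase.

B: And the remaining level?

A: There the saddle point stands at a barrier of 28.8 kcal/mol above the reactant at its lowest located minimum, in electronic energy at PBE0-D3(BJ)/def2-SVP//B3LYP-D3(BJ)/def2-SVP in the gas phase.

B: Now the two sides of the step, in the same order. Where do they lie relative to each other?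

A: The geometry's own level has a reaction energy of 18.0 kcal/mol between the separate, relaxed molecules of the two sides, in electronic energy at B3LYP-D3(BJ)/def2-SVP in the gas phase. The single point with the other basis set has a reaction energy of 7.2 kcal/mol between the separate, relaxed molecules of the two sides, in electronic energy at B3LYP-D3(BJ)/def2-TZVP//B3LYP-D3(BJ)/def2-SVP in the gas phase.

B: The next two?

A: They come out with a reaction energy of 20.1 kcal/mol between the separate, relaxed molecules of the two sides, in electronic energy at M06-2X/6-311+G(d,p)//B3LYP-D3(BJ)/def2-SVP in the gas phase, and with a reaction energy of 13.5 kcal/mol between the separate, relaxed molecules of the two sides, in electronic energy at M06-2X/def2-TZVP//B3LYP-D3(BJ)/def2-SVP in the gas phase.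

B: And the remaining level?

A: That single point yields a reaction energy of 25.5 kcal/mol between the separate, relaxed molecules of the two sides, in electronic energy at PBE0-D3(BJ)/def2-SVP//B3LYP-D3(BJ)/def2-SVP in the gas phase.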